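In `Br[C:2]([CH:3]=[C:5]=[O:10])=[O:6]` the carbon C2 carries a bromine atom and the doubly bonded oxygen O6, and its neighbour C3, which bears one hydrogen, is doubly bonded to the ketene carbon C5, itself doubly bonded to O10. In `C[CH:1]=[O:8]`, acetaldehyde, the carbonyl carbon C1 carries a methyl group and one hydrogen and is doubly bonded to O8. The product drawn is `C[C@H:1]1[O:6][C:2](Br)=[CH:3][C:5](=[O:10])[O:8]1`. As drawn, from left to right, this step is a [4+2] cycloaddition of an alpha-oxoketene with a carbonyl compound to a 1,3-dioxin-4-one. From the ketene the reacting unit is the chain of four atoms O6, C2, C3 and C5, with O6 and C5 at its ends; from acetaldehyde it is the pair C1 and O8. Two bonds form: O6-C1 joins the end oxygen of the chain to the aldehyde carbon, and C5-O8 joins the ketene carbon to the aldehyde oxygen. O6-C2, C3-C5 and C1-O8 each drop to a single bond, and C2-C3 rises to a double bond. No atom leaves, and the bromine stays on C2. New in the product is a six-membered ring of C1, O6, C2, C3, C5 and O8. C1 now bears the methyl group, one hydrogen and two ring oxygens, and the product is drawn with one configuration at this stereocentre. C2 bears the bromine and the ring oxygen O6 on its double bond to C3, and C5 bears the carbonyl oxygen O10 and the ring oxygen O8, an ester group within the ring. Electronic energies in the gas phase, barriers from the complex of the two partners; both levels on geometries from B3LYP-D3(BJ)/def2-SVP. At B3LYP-D3(BJ)/def2-SVP the saddle point lies 1.4 kcal/mol below the separated molecules and above the complex to which they first bind, 6.4 kcal/mol below them: the barriers here count from that complex. The depth of the complex is no sharp number here: in a double-zeta basis close partners borrow each other's basis functions, and that lowers both the complex and the transition state by a few kcal/mol against the separated molecules. At B3LYP-D3(BJ)/def2-SVP this step's barrier is 5.0 kcal/mol, at ωB97M-V/def2-TZVP 8.1 kcal/mol: a move by +3.1 kcal/mol. Eight of ten of the 248 steps of its class computed alike show a move between +2.1 kcal/mol and +3.8 kcal/mol, with a median of +3.2 kcal/mol: this step lies inside that span. The barrier at B3LYP-D3(BJ)/def2-SVP with the class's median added came within 1.1 kcal/mol of the barrier at ωB97M-V/def2-TZVP in eight of ten or more of these steps: allow for as much on a next step of the class. For this step too the sum came within the allowance: 8.2 kcal/mol, 0.1 kcal/mol from its barrier at ωB97M-V/def2-TZVP; taken as it is, the barrier at B3LYP-D3(BJ)/def2-SVP misses that at ωB97M-V/def2-TZVP by 3.1 kcal/mol; this step is itself among the 248 steps counted.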